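Which groups sit on the reacting atoms? The reaction as drawn is `CC(C)(C)/[CH:2]=[CH:8]/[CH:4]=[CH2:1].N#C[C:5]#[C:7]C#N>>CC(C)(C)[C@@H:2]1[CH:8]=[CH:4][CH2:1][C:5](C#N)=[C:7]1C#N`. C2 carries a tert-butyl group, C1 is a methylene end, and C5 and C7 each carry a cyano group. As drawn, from left to right, this step is a Diels-Alder reaction with an alkyne as the dienophile.

Which bonds change? Two bonds form, C1-C5 and C2-C7, and a ring of six atoms closes. In the drawn product C4-C8 rises to a double bond, while C1-C4 and C8-C2 drop to single bonds. C5-C7, a triple bond on the left, stands as a double bond on the right.

How high should the climb be? The forecaster reasoned that the diene was electron-rich and the alkyne strongly electron-poor. That polarization should bring the frontier orbitals close in energy and lower the barrier. The forecaster argued that the extended diene would have to pay for reaching its curled-up form. It also expected a penalty as the tert-butyl group on C2 came near the cyano group on C7.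

How much energy should the step give off? The forecaster reasoned that trading two pi bonds for two new carbon-carbon sigma bonds would release energy. Bending the linear alkyne unit into a ring alkene should add to that, and the cyano groups should stay conjugated with the new ring double bond. Loss of the diene conjugation should temper the result, and the tert-butyl group beside the ring should do so too.

What does the calculation say of the barrier? What follows is electronic energy at ωB97M-V/def2-TZVP on geometries from B3LYP-D3(BJ)/def2-SVP in the gas phase, with each barrier counted from the separated molecules, wherever nothing else is named. This step has a 16.6 kcal/mol barrier at ωB97M-V/def2-TZVP//B3LYP-D3(BJ)/def2-SVP in the gas phase, in electronic energy, above the separated molecules. The blind forecast of 17.0 kcal/mol for the barrier in electronic energy above the separated molecules at ωB97M-V/def2-TZVP//B3LYP-D3(BJ)/def2-SVP in the gas phase came out 0.4 kcal/mol too high, which counts as a hit.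

What becomes of that barrier in the other kinds of energy? With zero-point energy the saddle point stands at a 17.7 kcal/mol barrier at ωB97M-V/def2-TZVP//B3LYP-D3(BJ)/def2-SVP in the gas phase, in electronic energy with zero-point energy, above the separated molecules. Enthalpy brings a 17.0 kcal/mol barrier at ωB97M-V/def2-TZVP//B3LYP-D3(BJ)/def2-SVP in the gas phase, in enthalpy, above the separated molecules. Free energy opens with a 29.2 kcal/mol barrier at ωB97M-V/def2-TZVP//B3LYP-D3(BJ)/def2-SVP in the gas phase, in free energy (harmonic, 1 atm), above the separated molecules. The low modes then give a 29.7 kcal/mol barrier at ωB97M-V/def2-TZVP//B3LYP-D3(BJ)/def2-SVP in the gas phase, in free energy (low modes after Grimme, 1 atm), above the separated molecules.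

What does the standard state add? The standard state of a free energy in this sense is a fixed concentration of every species, and the free energies above are counted at a fixed pressure. The first of the two values on that footing is a 27.3 kcal/mol barrier at ωB97M-V/def2-TZVP//B3LYP-D3(BJ)/def2-SVP in the gas phase, in free energy (harmonic, 1 M), above the separated molecules. The second is a 27.8 kcal/mol barrier at ωB97M-V/def2-TZVP//B3LYP-D3(BJ)/def2-SVP in the gas phase, in free energy (low modes after Grimme, 1 M), above the separated molecules.

Where does the step lead? The calculation finds a -67.7 kcal/mol reaction energy at ωB97M-V/def2-TZVP//B3LYP-D3(BJ)/def2-SVP in the gas phase, in electronic energy, between the minima at the two ends of the path. It also gives a -61.8 kcal/mol reaction energy at B3LYP-D3(BJ)/def2-SVP in the gas phase, in electronic energy, between the minima at the two ends of the path. It adds a -69.6 kcal/mol reaction energy at ωB97M-V/def2-TZVP//B3LYP-D3(BJ)/def2-SVP in the gas phase, in electronic energy, between the separate, relaxed molecules of the two sides. The blind forecast of -55.0 kcal/mol for the reaction energy in electronic energy between the separate, relaxed molecules of the two sides at ωB97M-V/def2-TZVP//B3LYP-D3(BJ)/def2-SVP in the gas phase came out 14.6 kcal/mol too high.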